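From `COC[C:7]#[N+:3][CH2-:6].C1CC[C:4](=[O:9])C1>>COC[C:7]1=[N:3][CH2:6][O:9][C:4]12CCCC2`, the bonds to make are C7-C4 and C6-O9. Nothing has to be cut outright; C4-O9 drops to a single bond, and N3-C7 drops to a double bond. C7 carries a methoxymethyl group, C6 is a methylene end, and C4 is the carbonyl carbon of a five-membered ring. The product has two five-membered rings that share one carbon atom, and that carbon is C4.

The step drawn here, read from left to right, is a 1,3-dipolar cycloaddition of a nitrile ylide to a carbonyl group. Partner A is `[CH2-:6][N+:3]#[C:7]COC`, which bears N3, C6 and C7, and partner B is `[O:9]=[C:4]1CCCC1`, which bears C4 and O9.

A chemist looking at these two drawings has some plain questions. How long are the two new bonds at the transition state? Which of them has come further? Which partner hands electrons to the other? How high is the climb, and where does the step end?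

The optimised structure has C7-C4 at 2.12 Å and C6-O9 at 2.28 Å at the transition state. The finished ring has C7-C4 measuring 1.53 Å at the product end of the path and C6-O9 measuring 1.42 Å.

Judging progress takes a scale. The bond orders are of Wiberg's kind, in the IAO basis and the charges are IAO charges, at B3LYP-D3(BJ)/def2-SVP. On that scale, the saddle point has C7-C4 with a bond order of 0.39 at the transition state and C6-O9 with a bond order of 0.21. C7-C4 stands at 40% of its change in bond order, and C6-O9 stands at 21% of its change in bond order. At the transition state, C6-O9 is less advanced than C7-C4. Among the existing bonds, the same structure has C4-O9 with a bond order of 1.57 at the transition state and C6-N3 with a bond order of 1.56. For the structure as a whole, the transition state is early, and the path runs in one stage.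

Now the electrons. Partner A has given up 0.26 e of charge at the transition state, and partner B has taken up 0.26 e of charge at the transition state. The frontier orbitals of the two partners can be set side by side as well: the gap from the HOMO of partner B to the LUMO of partner A at B3LYP-D3(BJ)/def2-SVP, 6.4 eV, is larger than the gap from the HOMO of partner A to the LUMO of partner B at B3LYP-D3(BJ)/def2-SVP, 5.0 eV.

Now the energy. What follows is electronic energy at ωB97M-V/def2-TZVP on geometries from B3LYP-D3(BJ)/def2-SVP in the gas phase, with each barrier counted from the complex of the two partners, wherever nothing else is named. The computed cost of the step is a barrier that comes to 14.3 kcal/mol in electronic energy above the complex of the two partners at ωB97M-V/def2-TZVP//B3LYP-D3(BJ)/def2-SVP in the gas phase. For the end of the step, the calculation has a reaction energy that comes to -47.4 kcal/mol in electronic energy between the minima at the two ends of the path at ωB97M-V/def2-TZVP//B3LYP-D3(BJ)/def2-SVP in the gas phase.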